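I start with the drawing. The alkene partner is `O=C1CC[CH:8]=[C:6]1Br`, a ring of five carbons with a ketone. C6 carries the bromine and is joined to the ketone carbon. C8 carries one hydrogen. The oxidant in the first member is `C1CC1[C:1](=[O:3])[O:7][OH:4]`. In the second member it is `Clc1ccc([C:1](=[O:3])[O:7][OH:4])cc1`. The one change is the group on C1: cyclopropyl in one, 4-chlorophenyl in the other.

Where does that group sit? C1 is bonded to O3 and O7. Both of those oxygens change their bonds. O4 sits one atom past O7, and O4 is the atom that moves to the alkene. I commit to the bookkeeping now. C8-O4 and C6-O4 form. O4-O7 and O4-H4 break. H4-O3 forms. C8-C6 drops to a single bond. O7-C1 rises to a double bond, and C1-O3 drops to a single bond.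

The forecaster reasoned that the chlorinated ring would pull electrons away from the peracid carbonyl. It reasoned that cyclopropyl would push electrons toward that carbonyl. The forecaster expected O4 to be the stronger electrophile in the 4-chlorophenyl member. The forecaster concluded that the 4-chlorophenyl member would have the lower barrier. That gap should be a margin of substituent tuning on the peracid.

Unless the sentence names something else, read every energy as electronic energy at ωB97M-V/def2-TZVP on geometries from B3LYP-D3(BJ)/def2-SVP in the gas phase and every barrier as measured from the separated molecules. The blind forecast that the 4-chlorophenyl member would have the lower barrier holds: the barrier in electronic energy above the separated molecules at ωB97M-V/def2-TZVP//B3LYP-D3(BJ)/def2-SVP in the gas phase for the cyclopropyl member, 28.5 kcal/mol, is higher than that for the 4-chlorophenyl member, 27.2 kcal/mol. On the size of the gap, the blind forecast of 1.5 kcal/mol for the gap by which the 4-chlorophenyl member would lie below the other, both barriers taken in electronic energy above the separated molecules at ωB97M-V/def2-TZVP//B3LYP-D3(BJ)/def2-SVP in the gas phase, came out 0.2 kcal/mol too large, which counts as a hit. Now the group's effect on the barrier: the barrier in electronic energy above the separated molecules at ωB97M-V/def2-TZVP//B3LYP-D3(BJ)/def2-SVP in the gas phase of the 4-chlorophenyl member lies 1.3 kcal/mol below that of the cyclopropyl member.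

I turn to the two transition states. Bond orders are Wiberg bond orders in the IAO basis, at B3LYP-D3(BJ)/def2-SVP. How far has each got along the path? The transition state is early in both members.

I begin at O4-O7, where O7 sits on C1. C8-O4 and O4-O7 are about equally far along at the transition state of the cyclopropyl member. O4-O7 and C8-O4 are about equally far along at the transition state of the 4-chlorophenyl member.

Next I ask about the two carbons that receive O4. C6-O4 at the transition state of the cyclopropyl member, 2.31 Å, is longer than C8-O4, 1.84 Å. At the transition state of the cyclopropyl member, C8-O4 is further along than C6-O4. C8-O4 at the transition state of the 4-chlorophenyl member, 1.86 Å, is shorter than C6-O4, 2.29 Å. At the transition state of the 4-chlorophenyl member, C8-O4 is further along than C6-O4.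

Now H4, on its way between O4 and O3. H4-O3 at the transition state of the cyclopropyl member, 1.63 Å, is longer than O4-H4, 1.01 Å. H4-O3 and O4-H4 are about equally far along at the transition state of the cyclopropyl member. O4-H4 at the transition state of the 4-chlorophenyl member, 1.01 Å, is shorter than H4-O3, 1.62 Å. At the transition state of the 4-chlorophenyl member, H4-O3 and O4-H4 are about equally far along.

I set the whole reacting core of one member beside the other. The two members are about the same in the C8-O4 distance, the C6-O4 distance, the H4-O3 distance, the O4-H4 distance, the O4-O7 distance, the share of its change in bond order that C8-O4 has made, the share of its change in bond order that C6-O4 has made, the share of its change in bond order that H4-O3 has made, the share of its change in bond order that O4-H4 has made and the share of its change in bond order that O4-O7 has made, all at the transition state.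

Where does the step end? The reaction energy in electronic energy between the separate, relaxed molecules of the two sides at ωB97M-V/def2-TZVP//B3LYP-D3(BJ)/def2-SVP in the gas phase for the cyclopropyl member, -45.1 kcal/mol, and that for the 4-chlorophenyl member, -46.1 kcal/mol, are about the same.

One pair of barriers remains, at the level of the geometries. The barrier in electronic energy above the separated molecules at B3LYP-D3(BJ)/def2-SVP in the gas phase for the cyclopropyl member, 14.3 kcal/mol, and that for the 4-chlorophenyl member, 13.8 kcal/mol, are about the same.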